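In `CCC[C:9]1=[CH:8][CH2:4][N:5]=[N:6][CH2:3]1>>CCC[C:9]([CH:8]=[CH2:4])=[CH2:3].[N:5]#[N:6]`, a propyl chain sits on C9, and it is the sole substituent of the ring. As drawn, from left to right, this step is a retro-Diels-Alder loss of dinitrogen from a 3,6-dihydropyridazine to a diene.

The reactant `CCC[C:9]1=[CH:8][CH2:4][N:5]=[N:6][CH2:3]1` is a six-membered ring of four carbons and two nitrogens. N5 and N6 are neighbours in the ring, joined by a double bond, and neither bears a hydrogen. N5 is bonded to C4 and N6 to C3, and each of these two carbons is a methylene group. C4 is joined to C8, a ring carbon that bears one hydrogen. C3 is joined to C9, the ring carbon that bears the propyl chain. C8 and C9 are linked by the ring's carbon-carbon double bond. The propyl chain therefore stands one bond from C3 and from C8, and two bonds from C4 and from N6.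

Two bonds break in this step: C4-N5 and C3-N6. These are the two carbon-nitrogen bonds of the ring, and with both gone the ring is open. N6-N5 rises to a triple bond, and the two nitrogens leave as dinitrogen, `N#N`. C4-C8 rises to a double bond, C9-C3 rises to a double bond, and C8-C9 drops to a single bond. No hydrogen moves, and no atom gains a new neighbour. The hydrocarbon `[CH2:4]=[CH:8][C:9](=[CH2:3])CCC` is an open chain with two new double bonds, and C3 and C4 are now its methylene ends, each bonded to one carbon alone.

Barriers from the reactant at its lowest located minimum, in electronic energy, in the gas phase, on geometries optimised at B3LYP-D3(BJ)/def2-SVP. Between B3LYP-D3(BJ)/def2-SVP and B3LYP-D3(BJ)/def2-TZVP this step's barrier moves by -1.7 kcal/mol: from 10.8 kcal/mol to 9.1 kcal/mol. That move has a median of -1.7 kcal/mol in its class (326 steps computed alike) and runs from -2.0 kcal/mol to -1.2 kcal/mol in eight of ten: this step lies inside that span. In eight of ten or more of these steps the class's median, added to the barrier at B3LYP-D3(BJ)/def2-SVP, gave the barrier at B3LYP-D3(BJ)/def2-TZVP to within 0.5 kcal/mol: on a next step of the class computed alike allow for that much. Tried on this step: 9.1 kcal/mol expected, 9.1 kcal/mol found at B3LYP-D3(BJ)/def2-TZVP: off by 0.0 kcal/mol, inside the allowance.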